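The reactant `C/[CH:7]=[CH:6]\[CH2:4][O:8]/[CH:2]=[CH:3]/CO` is an allyl vinyl ether. O8 links the methylene C4 to the vinyl carbon C2. C7, at the outer end of the allyl part, bears a methyl group, and C3, at the outer end of the vinyl part, bears a hydroxymethyl group.

Which bonds must change to reach `C[C@H:7]([CH:6]=[CH2:4])[C@H:3](CO)[CH:2]=[O:8]`? C3-C7 forms and O8-C4 breaks. C2-O8 rises to a double bond, and so does C4-C6. C3-C2 drops to a single bond, and so does C6-C7. The reacting atoms form a ring of six atoms at the transition state, and its shape is a boat.

How high would the climb be, judged from the structures alone? The forecaster reasoned that a boat should cost more than a chair. It reasoned that both ends of the forming bond carry groups, which should push the barrier up further. It thought that a contact of the hydroxyl group with the ether oxygen might tighten the reactant and add a little more, but this premise is mistaken: the E double bond of the vinyl part holds the hydroxyl group out of reach of that oxygen. For the reaction energy, the forecaster argued that trading a carbon-carbon double bond and a carbon-oxygen single bond for a carbon-carbon single bond and a carbonyl group should release energy whichever shape the saddle point takes.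

A convention comes before any energy: barriers are counted from the reactant at its lowest located minimum; unless something else is named they are given in electronic energy, in the gas phase, at ωB97M-V/def2-TZVP//B3LYP-D3(BJ)/def2-SVP.

On that footing the calculation finds a 37.9 kcal/mol barrier in electronic energy above the reactant at its lowest located minimum at ωB97M-V/def2-TZVP//B3LYP-D3(BJ)/def2-SVP in the gas phase. The blind forecast of 33.0 kcal/mol for the barrier in electronic energy above the reactant at its lowest located minimum at ωB97M-V/def2-TZVP//B3LYP-D3(BJ)/def2-SVP in the gas phase came out 4.9 kcal/mol too low.

What does the kind of energy do to this figure? With vibrations included, going from electronic energy to electronic energy with zero-point energy at B3LYP-D3(BJ)/def2-SVP in the gas phase lowers the barrier, counted from the reactant at its lowest located minimum, by 1.8 kcal/mol. Next in line, going from electronic energy to enthalpy at B3LYP-D3(BJ)/def2-SVP in the gas phase lowers the barrier, counted from the reactant at its lowest located minimum, by 2.2 kcal/mol.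

The free energy of activation is the difference in free energy between the saddle point and the starting minimum, thermal and entropic terms included. For this rearrangement it comes out as a 37.2 kcal/mol barrier in free energy (harmonic, 1 atm) above the reactant at its lowest located minimum at ωB97M-V/def2-TZVP//B3LYP-D3(BJ)/def2-SVP in the gas phase. With the low modes treated differently, the result is a 36.7 kcal/mol barrier in free energy (low modes after Grimme, 1 atm) above the reactant at its lowest located minimum at ωB97M-V/def2-TZVP//B3LYP-D3(BJ)/def2-SVP in the gas phase.

From where is the count taken? The path itself offers a second starting point. The saddle point has a 37.9 kcal/mol barrier in electronic energy above the minimum at the reactant end of the path at ωB97M-V/def2-TZVP//B3LYP-D3(BJ)/def2-SVP in the gas phase.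

As for the energy between the two sides, the blind forecast of -17.0 kcal/mol for the reaction energy in electronic energy between the separate, relaxed molecules of the two sides at ωB97M-V/def2-TZVP//B3LYP-D3(BJ)/def2-SVP in the gas phase came out 0.1 kcal/mol too high, which counts as a hit.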